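Read as drawn, the reaction `C[C:6](/C=[C:9](/C)[O:4]N)=[C:2](C)C>>C[C:6]1([C:2](C)(C)[O:4]N)C=[C:9]1C` has two methyl groups on C2, one on C6 and one on C9, and C9 also bears O4, which carries an amino group. This step is classed by the bonds that change in it: a carbon-carbon bond forms, a carbon-oxygen bond forms, a carbon-oxygen bond breaks and a carbon-carbon double bond becomes a single bond; the other members are steps that start from one molecule, taken from a public data set and computed anew, that share this pattern. Membership goes by the changing bonds and by which of them share an atom, not by what else the molecule bears; the largest member has 10 non-hydrogen atoms. The reactant is an open-chain diene whose four chain carbons run C2, C6, an unlabelled carbon bearing one hydrogen, and C9. C2 and C6 share one double bond, the unlabelled carbon and C9 share the other, and a single bond links C6 to the unlabelled carbon. C2 and C9 are the two ends of that chain, and O4 stands on the C9 end, attached directly to a doubly bonded carbon. C6 and C9 have the unlabelled carbon between them. C9-O4 breaks and C2-O4 forms, which carries the oxygen with its amino group from one chain end to the other. C9-C6 forms, and C6-C2 drops to a single bond. At the saddle point the reacting atoms C2, C6, C9 and O4 form a ring of four atoms. The product is a cyclopropene. Its three-membered ring consists of C6, C9 and the unlabelled carbon, with the double bond between C9 and that carbon. C6 now bears the methyl group and C2 outside the ring, C2 bears two methyl groups and O4, and C9 bears a methyl group as its one substituent. Electronic energies in the gas phase, barriers from the minimum at the reactant end of the path; both levels on geometries from B3LYP-D3(BJ)/def2-SVP. +5.5 kcal/mol: by so much this step's barrier moves from B3LYP-D3(BJ)/def2-SVP, 87.1 kcal/mol, to ωB97M-V/def2-TZVP, 92.6 kcal/mol. Eight of ten of the 125 steps of its class computed alike show a move between -1.9 kcal/mol and +3.1 kcal/mol, with a median of +0.1 kcal/mol: this step lies over the upper end of that span. In the median the class hardly moves, by +0.1 kcal/mol: what matters is the allowance; take the barrier at B3LYP-D3(BJ)/def2-SVP of a next step computed alike and add the median of its class; the barrier at ωB97M-V/def2-TZVP should lie within 3.0 kcal/mol of that: the sum lay that near in eight of ten or more of the steps counted. With nothing added this step's barriers at B3LYP-D3(BJ)/def2-SVP and at ωB97M-V/def2-TZVP lie 5.5 kcal/mol apart; the class's median added gives a sum of 87.2 kcal/mol, 5.4 kcal/mol away: outside the allowance. This step is itself among the 125 steps counted.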